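Here is the board, with the structures and nothing more: `c1(C(=O)c2c(CC)oc3ccccc23)c[c:9]([Cl:5])nc(c1)Cl.[c:7]1(ccc(cc1)F)[O-:3]>>c1c(cc(n[c:9]1[O:3][c:7]1ccc(cc1)F)Cl)C(=O)c1c(oc2ccccc12)CC.[Cl-:5]`. That is all the forecaster has, along with the bonds that change; it has no energy, no length and no other number of the calculation. What happens here is an attack of an anion on an aromatic carbon that bears a halogen. We can read two changes off the drawing: C9-O3 forms, and C9-Cl5 breaks. In the reactants O3 carries the negative charge and C9 carries Cl5; in the products O3 is bonded to both C7 and C9, and chloride stands apart.

Now let us follow the forecaster's reasoning. The forecaster reasoned that the ring nitrogen would be the main activator. It reasoned that negative charge from attack at C9 could rest on that nitrogen directly. The forecaster thought the second chlorine would add inductive pull, and it judged that the aroyl carbonyl group would help only inductively. Chloride should be a good leaving group, and the forecaster judged that an adduct would gain only moderate stabilisation. It expected a concerted or nearly concerted step with at most a very shallow adduct. The forecaster pictured a transition state with the new bond largely formed and the old bond only moderately stretched. An unsolvated anion in the gas phase should ease the step. The forecaster argued that disrupting the ring would still cost energy, and it reasoned that the anion would also have to give up its initial binding to the ring.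

With that on the board, we turn to the calculation.

OrbMol v2 (a neural network potential) gave both geometries and energies. Barriers start from the two partners' complex, as gas-phase electronic energy.

How high is the climb? We arrive at a barrier of 12.7 kcal/mol. The blind guess of 13.0 kcal/mol for the barrier turned out 0.3 kcal/mol too high. For the step as a whole, we write down a -26.8 kcal/mol reaction energy from one end of the path to the other, where the products remain together as one complex. The start is one located arrangement of the partners, in one conformer, which need not be the lowest.

Now we look inside the saddle point. GFN2-xTB supplied the Wiberg bond orders and the charges. The 4-fluorophenoxide has given up electron density at the transition state, and the substrate has taken up electron density at the transition state.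

Let us take the new bond. The optimised structure of the product shows C9-O3 measuring 1.36 Å at the end of the path. The saddle point has C9-O3 measuring 1.85 Å at the transition state. The guess of 1.87 Å for C9-O3 proved 0.02 Å too long. In bond orders, we note a C9-O3 bond order of 0.42, and at the other bond to O3 we note a C7-O3 bond order of 1.22.

That leaves the bond to chlorine, where the saddle point has a C9-Cl5 bond order of 0.91. In the geometry of the reactants we read a C9-Cl5 distance of 1.74 Å at the path's reactant end. The saddle point has C9-Cl5 at 1.78 Å in the transition structure. The guess of 2.00 Å for C9-Cl5 came out 0.22 Å too long. The potential aims to copy ωB97M-V with def2-TZVPD. The energy of the saddle point was lowered by three tenths of a kcal/mol, to match DFT on steps of this kind.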